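At the reactant end of the path two species lie side by side: the hydroxide ion `[OH-:8]` and the alkyl chloride `C[CH:1](C)[Cl:6]`. In the chloride, C1 carries two methyl groups, one hydrogen and Cl6. The oxygen O8 bears the formal negative charge and has no bond to carbon.

The products are `C[CH:1](C)[OH:8]` and `[Cl-:6]`. Reading one side against the other, O8-C1 forms and C1-Cl6 breaks. The formal negative charge, drawn on O8 at the start, is drawn on Cl6 at the end. Nothing else in the carbon skeleton is redrawn.

Three things are open. How high is the barrier? Where on the path does the transition state lie? And do the two bonds change together, or one after the other?

Some conventions are needed to follow the path. For the energies: unless something else is named, an energy here is an electronic energy at B3LYP-D3(BJ)/ma-def2-SVP (with p functions on hydrogen) in a conductor-like polarizable continuum model of acetonitrile, and a barrier is counted from the complex of the two partners; the geometries were optimised in that medium too. For the bonds: by bond order is meant the Wiberg bond order in the IAO basis, by charge the IAO charge.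

What do the oxygen, the carbon and the chlorine look like near the reactant end? 4% into the stretch of the path in which the bonds change, the electronic energy at B3LYP-D3(BJ)/ma-def2-SVP (with p functions on hydrogen) in a conductor-like polarizable continuum model of acetonitrile stands at 7.0 kcal/mol above the complex of the two partners; O8-C1 is 2.77 Å long (bond order 0.04), C1-Cl6 is 2.02 Å long (0.78).

The next thing to look for is the top of the energy profile and its place on the path. According to the calculation, the transition state lies at 33% of the stretch of the path in which the bonds change. How do the two bonds stand at that place? 33% into the stretch of the path in which the bonds change, the electronic energy at B3LYP-D3(BJ)/ma-def2-SVP (with p functions on hydrogen) in a conductor-like polarizable continuum model of acetonitrile stands at 12.1 kcal/mol above the complex of the two partners; O8-C1 is 2.45 Å long (bond order 0.21), C1-Cl6 is 2.33 Å long (0.47).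

How high, then, is the barrier? The path's own level yields a barrier in electronic energy above the complex of the two partners at B3LYP-D3(BJ)/ma-def2-SVP (with p functions on hydrogen) in a conductor-like polarizable continuum model of acetonitrile that comes to 12.1 kcal/mol. A single-point energy on the same geometries gives a barrier in electronic energy above the complex of the two partners at ωB97M-V/def2-TZVP//B3LYP-D3(BJ)/ma-def2-SVP (with p functions on hydrogen) in a conductor-like polarizable continuum model of acetonitrile that comes to 14.5 kcal/mol.

Now the question of sequence. One way to settle it is to ask where each bond reaches the midpoint of its own change. For the bond to chlorine, C1-Cl6 is half changed at 35% of the stretch of the path in which the bonds change. For the bond to oxygen, O8-C1 is half changed at 56% of that stretch. The computed path states the sequence directly: along the path C1-Cl6 changes before O8-C1.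

Does that sequence split the path into separate episodes? On this point, along the path the bonds change in one stage.

What remains is the product end, where the alcohol and the chloride ion are to be looked at. 96% into the stretch of the path in which the bonds change, the electronic energy at B3LYP-D3(BJ)/ma-def2-SVP (with p functions on hydrogen) in a conductor-like polarizable continuum model of acetonitrile stands at 25.1 kcal/mol below the complex of the two partners; O8-C1 is 1.64 Å long (bond order 0.84), C1-Cl6 is 2.92 Å long (0.03).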